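A: Looking at `CC/[CH:3]=[N+:1](/C)[O-:2].C[C:8]1=[CH:4]C1>>CC[C@H:3]1[N:1](C)[O:2][C@:8]2(C)C[C@H:4]12`, which bonds have to be made and which broken?

B: C3-C4 forms and O2-C8 forms; those are the two bonds to make. As for breaking, C3-N1 drops to a single bond and C4-C8 drops to a single bond, and the two atoms of each stay joined. The step drawn here, read from left to right, is a 1,3-dipolar cycloaddition of a nitrone to an alkene. The ring that holds the reacting double bond sits under the dipole's middle atom, and the group on that ring's reacting carbon points away from that atom. Now take the molecules one at a time. The nitrone has a formal positive charge on N1 and a formal negative charge on O2. N1 bears a methyl group, and C3 bears an ethyl group and one hydrogen. The alkene is a cyclopropene with one methyl group: C8 bears that methyl group, C4 bears one hydrogen, and a methylene carbon joins them in a three-membered ring. In the product, N1 and O2 are both neutral, and O2 links N1 to C8. C3, N1, O2, C8 and C4 make up a five-membered ring, and that ring shares C4-C8 with the three-membered ring. No structure was relaxed in a solvent model: each such model acts on the gas-phase geometries as they are; the zero of every barrier is the separated molecules; the barriers told here are electronic energies, all at B3LYP-D3(BJ)/def2-SVP. From the gas phase to a conductor-like polarizable continuum model of toluene this step's barrier goes from 4.3 kcal/mol to 5.8 kcal/mol, a shift of +1.5 kcal/mol with the change of medium. Among the steps counted for the class, 489 in all, a median shift of +1.6 kcal/mol is found, and a span of +0.9 kcal/mol to +2.4 kcal/mol for eight of ten; this step is not one of the counted; it lies within that span. Should a further step of the class come up, add 1.6 kcal/mol to its barrier in the gas phase to estimate the one in the conductor-like model of toluene; the margin that goes with the estimate is 0.8 kcal/mol, the span's greatest distance from the median; what the margin covers is the shift's spread among the counted steps, not a model's error. With this step's own numbers the rule reads 4.3 kcal/mol plus 1.6 kcal/mol, or 5.9 kcal/mol, while the conductor-like model of toluene gives 5.8 kcal/mol, a distance of 0.1 kcal/mol, inside the margin; without the 1.6 kcal/mol of the rule the gap is 1.5 kcal/mol.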